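In `C/[N+:6]([CH2-:1])=[CH:3]/C#N.C/[CH:7]=[CH:2]/C#N>>C[N:6]1[CH2:1][C@@H:7](C)[C@H:2](C#N)[C@H:3]1C#N`, which bonds have to be made and which broken, and between which labelled atoms? The step drawn here, read from left to right, is a 1,3-dipolar cycloaddition of an azomethine ylide to an alkene. Two bonds have to be made, C3-C2 and C1-C7, and none breaks. On the left stands the azomethine ylide. Its nitrogen, N6, carries a methyl group and the formal positive charge. N6 is singly bonded to C1, a methylene end with the formal negative charge, and doubly bonded to C3, which bears one hydrogen and a cyano group. Beside it stands the alkene, whose double bond joins C2 and C7. C2 bears one hydrogen and a cyano group, C7 one hydrogen and a methyl group, and the cyano and methyl groups stand trans across that double bond. C2-C7 drops to a single bond. On the right stands one neutral molecule built around a saturated ring. The ring has five members, four carbons and one nitrogen. Its order of atoms is N6, C1, C7, C2, C3, and C3 closes back onto N6, now by a single bond. The two cyano groups stand on the neighbouring ring atoms C2 and C3, and the methyl group on C7 stands next to the methylene C1. C7, C2 and C3 are stereocentres as drawn, each with one hydrogen. One set of geometries, optimised at B3LYP-D3(BJ)/def2-SVP, serves both levels; the comparison is of electronic energies in the gas phase; reaction energies are differences between the separate, relaxed molecules of the two sides. From B3LYP-D3(BJ)/def2-SVP to ωB97M-V/def2-TZVP this step's reaction energy goes from -50.9 kcal/mol to -59.0 kcal/mol: a shift of -8.1 kcal/mol. In this class, with 449 steps counted, the same change of level shifts the reaction energy by -6.9 kcal/mol in the median, by -8.5 kcal/mol to -5.0 kcal/mol in eight of ten; this step is among those counted and lies inside that span. As to a further step of the class, take 6.9 kcal/mol off the value at B3LYP-D3(BJ)/def2-SVP, and the result estimates that step's reaction energy at ωB97M-V/def2-TZVP, with a margin of 1.9 kcal/mol (how far that span reaches from its median); it is the shift's spread that the margin measures: how near either level comes to the true value is another matter. Worked on this step, -50.9 kcal/mol less 6.9 kcal/mol makes -57.8 kcal/mol; the calculation at ωB97M-V/def2-TZVP has -59.0 kcal/mol; the two values lie 1.2 kcal/mol apart, inside the margin.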